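The diene `Cl[C:6]1=[CH:5][CH:8]=[CH:2]C1` is a five-membered ring whose end C6 bears a chlorine, while its other end C2 bears only hydrogen. In the partner `O=C1C=CC(=O)[C:3](F)=[CH:9]1` the reacting double bond C3-C9 lies between two carbonyl groups, and C3 carries a fluorine. With labels the step is `Cl[C:6]1=[CH:5][CH:8]=[CH:2]C1.O=C1C=CC(=O)[CH:9]=[C:3]1F>>O=C1C=CC(=O)[C@H:9]2[C@H:2]3C[C@:6](Cl)([CH:5]=[CH:8]3)[C@@:3]12F`.

Which bonds must change? C6-C3 forms and C2-C9 forms. C6-C5, C8-C2 and C3-C9 each drop to a single bond, and C5-C8 rises to a double bond. At the transition state the reacting atoms form a ring of six atoms, and the approach treated is the exo one.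

How high would one put the climb from the structures alone? The forecaster reasoned that the two carbonyl groups pull electron density out of the reacting double bond, and it reasoned that the fluorine adds a further pull. The ring-locked shape of the diene should keep the cost of reaching the transition state small. The chlorine on C6 was thought to deactivate the diene mildly. The exo approach was expected to add something to the climb.

And the energy of the whole step? The forecaster argued that exchanging two pi bonds for two sigma bonds should release much energy, and it thought that the bicyclic skeleton and the neighbouring halogens would take some of that back.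

A convention comes before any number: energies are given in electronic energy at ωB97M-V/def2-TZVP//B3LYP-D3(BJ)/def2-SVP in the gas phase, unless something else is named, and a barrier is counted from the separated molecules. For the saddle point the calculation gives a barrier in electronic energy above the separated molecules at ωB97M-V/def2-TZVP//B3LYP-D3(BJ)/def2-SVP in the gas phase that comes to 14.3 kcal/mol. On the climb, the blind forecast of 13.0 kcal/mol for the barrier in electronic energy above the separated molecules at ωB97M-V/def2-TZVP//B3LYP-D3(BJ)/def2-SVP in the gas phase came out 1.3 kcal/mol too low, which counts as a hit. The product side shows a reaction energy of -25.4 kcal/mol in electronic energy between the separate, relaxed molecules of the two sides at ωB97M-V/def2-TZVP//B3LYP-D3(BJ)/def2-SVP in the gas phase. The blind forecast of -27.0 kcal/mol for the reaction energy in electronic energy between the separate, relaxed molecules of the two sides at ωB97M-V/def2-TZVP//B3LYP-D3(BJ)/def2-SVP in the gas phase came out 1.6 kcal/mol too low, which counts as a hit.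

From where else can the same saddle point be counted? The two partners form a complex ahead of it, and from there one finds a barrier in electronic energy above the complex of the two partners at ωB97M-V/def2-TZVP//B3LYP-D3(BJ)/def2-SVP in the gas phase that comes to 21.4 kcal/mol. At the level of the geometries themselves, counted from the complex of the two partners the barrier in electronic energy at B3LYP-D3(BJ)/def2-SVP in the gas phase is 9.9 kcal/mol higher than counted from the separated molecules. Keep basis-set superposition in mind: with a double-zeta basis, partners that sit close use each other's basis functions, so the complex and the saddle point both come out a few kcal/mol too low relative to the separated molecules.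

What do other levels make of the same geometries? Side by side, on the geometries optimised at B3LYP-D3(BJ)/def2-SVP, the saddle point's and those of the minima on both sides, the barrier in electronic energy above the separated molecules in the gas phase comes to 8.1 kcal/mol at B3LYP-D3(BJ)/def2-SVP, 20.8 kcal/mol at B3LYP/6-31G(d), 9.5 kcal/mol at PBE0-D3(BJ)/def2-TZVP, 14.3 kcal/mol at ωB97X-D/6-311+G(d,p) and 14.3 kcal/mol at ωB97M-V/def2-TZVP. Against the geometry's own level, in electronic energy in the gas phase, the change from B3LYP-D3(BJ)/def2-SVP to B3LYP/6-31G(d)//B3LYP-D3(BJ)/def2-SVP raises the barrier, counted from the separated molecules, by 12.7 kcal/mol. For the next one, in electronic energy in the gas phase, the change from B3LYP-D3(BJ)/def2-SVP to PBE0-D3(BJ)/def2-TZVP//B3LYP-D3(BJ)/def2-SVP raises the barrier, counted from the separated molecules, by 1.5 kcal/mol. Finally, in electronic energy in the gas phase, the change from B3LYP-D3(BJ)/def2-SVP to ωB97X-D/6-311+G(d,p)//B3LYP-D3(BJ)/def2-SVP raises the barrier, counted from the separated molecules, by 6.2 kcal/mol.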